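`O=C(C(F)(F)F)[C:3]#[N+:4][S-:8].CN(c1ccccc1)[C:9]#[N:2]`

Which of C3-N2, S8-C9, C3-N4 and N2-C9 have to be made, and which have to be broken, in `O=C(C(F)(F)F)[C:3]#[N+:4][S-:8].CN(c1ccccc1)[C:9]#[N:2]>>CN(c1ccccc1)[c:9]1[s:8][n:4][c:3](C(=O)C(F)(F)F)[n:2]1`?

As drawn, from left to right, this step is a 1,3-dipolar cycloaddition of a nitrile sulfide to a cyano group.

What is the first molecule? It is a chain of three atoms. C3 is joined to N4 by a triple bond, and S8 hangs from N4 by a single bond. N4 carries a formal positive charge and S8 a formal negative charge. Beyond the chain, C3 bears a carbonyl carbon, and that carbon bears a trifluoromethyl group.

What is the second molecule? It is neutral as drawn, with no formal charges. C9 is joined to N2 by the triple bond of the cyano group. On its other side C9 bears an amine nitrogen, which carries a methyl group and a phenyl ring. N2 is the terminal atom and bears nothing else.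

Which atoms of one molecule meet which atoms of the other? Two bonds form: C3-N2 joins the carbon end of the chain to the nitrogen end of the cyano group, and S8-C9 joins the sulfur end to the cyano carbon.

Does anything break? No atom pair comes apart. C3-N4 and N2-C9 are both triple as drawn on the left, and neither is triple on the right.

What is new in the product? A five-membered ring of C3, N4, S8, C9 and N2 has appeared, and it carries no formal charge. S8 now bears C9 as well as N4, and N2 now bears C3 as well as C9.

In this class two molecules meet at the saddle point; its barriers here are measured from the separated molecules, at B3LYP-D3(BJ)/def2-SVP, on that level's own geometries and harmonic frequencies, each gas ideal at 1 atm, 298.15 K.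

A free energy of activation holds more than the electronic barrier: the changes in zero-point energy and thermal enthalpy, and the entropy change times minus the temperature.

+13.5 kcal/mol: that is the correction of this step, whose barrier is 2.9 kcal/mol in electronic energy and 16.4 kcal/mol in free energy.

The entropy term alone comes to +13.1 kcal/mol: at the saddle point two molecules move as one unit, and free motion has turned into vibration.

38 steps of the class are counted: their median correction is +12.7 kcal/mol, and four of five run from +11.8 kcal/mol to +13.9 kcal/mol; this step's correction lies inside that range.

Expect a further step's barrier in free energy to be its electronic barrier plus 12.7 kcal/mol, with a margin of 1.2 kcal/mol, as in at least four of five counted steps of the class.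

Checked on this step itself: 15.6 kcal/mol from the rule, 16.4 kcal/mol from the calculation, a distance of 0.8 kcal/mol, inside the margin.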